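The forecaster thought first of a six-electron shift. In `CC(C)C/[CH:3]=[CH:4]/[CH2:9][O:2][C:5](C)=[CH2:1]` six atoms stand in a chain, C1, C5, O2, C9, C4, C3, and the product `CC(C)C[C@@H:3]([CH2:1][C:5](C)=[O:2])[CH:4]=[CH2:9]` needs the two ends of that chain joined. C1-C3 forms, O2-C9 breaks. C5-O2 rises to a double bond and C9-C4 rises to a double bond, while C1-C5 drops to a single bond and C4-C3 drops to a single bond. At the transition state the reacting atoms form a ring of six atoms, in a boat shape.

What has to be known before a barrier can be named? The forecaster reasoned that a ketone replacing an enol ether should give a strong driving force. It reasoned that the methyl group on C5 should ease the breaking of the carbon-oxygen bond and bring the barrier somewhat down. The forecaster argued that the isobutyl chain would find no comfortable place in a boat and would suffer eclipsing with the vinyl ether part, so that the boat should cost more than a chair would. The barrier was therefore expected to stand some way above a usual chair value.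

And the two bonds at the saddle point? The forecaster thought that oxygen could carry developing negative charge comfortably, so the breaking bond should be more advanced than the forming one. Both distances were guessed accordingly, with the carbon-carbon gap expected to be the wider. With a favourable overall change on one side and both bonds partway along on the other, the forecaster judged that the transition state would be central.

Geometry comes before energy. How far apart are the chain ends at the saddle point? The optimised structure has C1-C3 at 2.41 Å at the transition state, against C1-C3 at 1.54 Å at the product end of the path. On that distance, the blind forecast of 2.25 Å for C1-C3 at the transition state was 0.16 Å too short. How far has the ether bond stretched? It starts with O2-C9 at 1.42 Å at the reactant end of the path and the saddle point shows O2-C9 at 1.98 Å at the transition state. The forecast of 1.95 Å for O2-C9 was 0.03 Å too short, which counts as a hit. Is this a true saddle point? It carries a single imaginary frequency of 406i cm-1, and O2-C9 makes up 57% of the stretching of the two forming and breaking bonds in the imaginary mode.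

Lengths alone do not say how much bonding is left. A convention is needed: the charges are IAO charges and the bond orders are of Wiberg's kind, in the IAO basis, at B3LYP-D3(BJ)/def2-SVP. By that count the saddle point has a bond order of 0.30 for C1-C3 at the transition state and a bond order of 0.39 for O2-C9. Turned into progress, C1-C3 stands at 30% of its change in bond order, and O2-C9 stands at 59% of its change in bond order. As for the mean, the two forming and breaking bonds have made 44% of their change in bond order on average. Where that places the saddle point along the path: the blind forecast that the transition state would be central holds: the transition state is central.

Does the oxygen change its charge? The analysis assigns -0.34 e on O2 at the reactant end of the path and -0.44 e on O2 at the transition state.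

Now the energies, and here too a convention must be fixed: the level is B3LYP-D3(BJ)/def2-TZVP//B3LYP-D3(BJ)/def2-SVP in the gas phase and the energies are given in free energy (harmonic, 1 atm), unless something else is named; a barrier is counted from the reactant at its lowest located minimum. What does the reaction release? In the calculation the two sides are separated by a reaction energy of -16.7 kcal/mol in free energy (harmonic, 1 atm) between the separate, relaxed molecules of the two sides at B3LYP-D3(BJ)/def2-TZVP//B3LYP-D3(BJ)/def2-SVP in the gas phase. How much does the choice of method matter for the height? One functional yields a barrier of 37.2 kcal/mol in free energy (harmonic, 1 atm) above the reactant at its lowest located minimum at M06-2X/def2-TZVP//B3LYP-D3(BJ)/def2-SVP in the gas phase. Another yields a barrier of 32.2 kcal/mol in free energy (harmonic, 1 atm) above the reactant at its lowest located minimum at PBE0-D3(BJ)/def2-TZVP//B3LYP-D3(BJ)/def2-SVP in the gas phase. Does a medium matter? For acetonitrile, going from the gas phase to a conductor-like polarizable continuum model of acetonitrile at B3LYP-D3(BJ)/def2-SVP, in electronic energy, lowers the barrier, counted from the reactant at its lowest located minimum, by 1.6 kcal/mol. The remaining height is a barrier of 28.6 kcal/mol in free energy (harmonic, 1 atm) above the reactant at its lowest located minimum at B3LYP-D3(BJ)/def2-TZVP//B3LYP-D3(BJ)/def2-SVP in the gas phase. Set beside it, the blind forecast of 31.5 kcal/mol for the barrier in free energy (harmonic, 1 atm) above the reactant at its lowest located minimum at B3LYP-D3(BJ)/def2-TZVP//B3LYP-D3(BJ)/def2-SVP in the gas phase was 2.9 kcal/mol too high.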